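How high is the barrier of the step drawn below, and what does its transition state look like?

The forecaster could see the structures, the bonds that change, the level, the medium and the question itself; it could see no number of the calculation. The step as drawn is `COC(=O)[C:6]#[N+:2][S-:7].COC[C:5]1=[CH:3]CCC1>>COC[C@@:5]12CCC[C@@H:3]1[C:6](C(=O)OC)=[N:2][S:7]2`. The step drawn here, read from left to right, is a 1,3-dipolar cycloaddition of a nitrile sulfide to an alkene. Partner A is `COC(=O)[C:6]#[N+:2][S-:7]`, which bears N2, C6 and S7, and partner B is `COC[C:5]1=[CH:3]CCC1`, which bears C3 and C5.

In partner A, C6 carries the ester group and stands at one end of the chain C6, N2, S7, with a formal plus charge on N2 and a formal minus charge on S7. In partner B, C3 and C5 are the two carbons of the ring double bond; C3 bears one hydrogen and C5 bears the methoxymethyl group. The ring of partner B has five members. The product keeps that ring and fuses to it a second five-membered ring that holds sulfur and nitrogen. Two bonds form, C6-C3 and S7-C5, while C3-C5 drops to a single bond and C6-N2 drops from a triple to a double bond.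

From these structures alone the forecaster turned to the barrier. It reasoned that nitrile sulfides were reactive dipoles whose linear geometry would bend easily. It argued that the ester group on C6 would pull electron density out of the dipole and that this would sharpen the electronic match with the alkyl-substituted alkene. The forecaster expected some cost at the trisubstituted double bond, and it judged that the reactivity of the dipole should count for more.

For the geometry, the forecaster pictured the new carbon-carbon bond between C6 and C3 as the shorter contact at the transition state. It expected S7-C5 to stay the longer contact because sulfur is large and its bonding distance should be inherently long, and it expected C5, a quaternary centre in the making, to add to that. The forecaster reasoned that the reaction should be strongly exothermic, since pi bonds would give way to sigma bonds and a ring would form. It concluded that the transition state should lie early on the path. Both forming bonds should still be long there, and the dipole should be only slightly bent.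

In the calculation, the path runs in one stage. The optimised transition state has C6-C3 measuring 2.25 Å at the transition state. The forecast of 2.25 Å for C6-C3 is exactly the calculated value and counts as a hit. The other forming bond shows S7-C5 measuring 2.92 Å, and on this contact, the forecast of 2.55 Å for S7-C5 is 0.37 Å shorter than the calculated value. For scale, the product structure has C6-C3 measuring 1.52 Å at the product end of the path and S7-C5 measuring 1.88 Å.

How far have the bonds come at the transition state? By bond order is meant the Wiberg bond order in the IAO basis, by charge the IAO charge, at B3LYP-D3(BJ)/def2-SVP. The two forming bonds appear as C6-C3 with a bond order of 0.26 at the transition state and S7-C5 with a bond order of 0.18. The two multiple bonds of the partners appear as C6-N2 with a bond order of 2.12 and C3-C5 with a bond order of 1.60. In terms of progress, C6-C3 stands at 26% of its change in bond order, and S7-C5 stands at 19% of its change in bond order. The two forming bonds have made 23% of their change in bond order on average, with a synchronicity of 0.83 at the transition state. As to where the transition state falls on the path, the blind forecast that the transition state would be early holds: the saddle point is early.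

The energies come next. Energies are given in electronic energy with zero-point energy at PBE0-D3(BJ)/def2-TZVP//B3LYP-D3(BJ)/def2-SVP in the gas phase, unless something else is named, and a barrier is counted from the separated molecules. The frontier orbitals of the two partners enter here, and the calculation places the HOMO of partner B at -6.6 eV at B3LYP-D3(BJ)/def2-SVP and the LUMO of partner A at -2.4 eV at B3LYP-D3(BJ)/def2-SVP. The gap from the HOMO of partner B to the LUMO of partner A at B3LYP-D3(BJ)/def2-SVP, 4.2 eV, is smaller than the gap from the HOMO of partner A to the LUMO of partner B at B3LYP-D3(BJ)/def2-SVP, 6.8 eV. Over the whole step, the calculation gives a reaction energy of -55.9 kcal/mol in electronic energy with zero-point energy between the separate, relaxed molecules of the two sides at PBE0-D3(BJ)/def2-TZVP//B3LYP-D3(BJ)/def2-SVP in the gas phase. The climb to the transition state comes out as a barrier of 4.8 kcal/mol in electronic energy with zero-point energy above the separated molecules at PBE0-D3(BJ)/def2-TZVP//B3LYP-D3(BJ)/def2-SVP in the gas phase. The blind forecast of 13.0 kcal/mol for the barrier in electronic energy with zero-point energy above the separated molecules at PBE0-D3(BJ)/def2-TZVP//B3LYP-D3(BJ)/def2-SVP in the gas phase lies 8.2 kcal/mol over the calculated value.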